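The step as drawn is `CCOc1ccc(-[c:9]2[n:2][n:7][n:8](C)[n:6]2)o1>>CCOc1ccc([C:9]#[N+:6][N-:8]C)o1.[N:2]#[N:7]`. As drawn, from left to right, this step is a loss of dinitrogen from a 2-substituted tetrazole to a nitrile imine. The reactant `CCOc1ccc(-[c:9]2[n:2][n:7][n:8](C)[n:6]2)o1` consists of a five-membered ring of four nitrogens and one carbon, linked by a single bond to a second five-membered ring, a furan. The ring atom C9 bears the furan through the furan carbon next to its ring oxygen, and the other carbon next to that oxygen bears an ethoxy group. N8 bears a methyl group. The ring neighbours of C9 are N2 and N6, and those of N8 are N7 and N6, which places N6 between C9 and N8, while N2 and N7 are bonded to each other on the opposite side of the ring. Two bonds break, C9-N2 and N8-N7, and the ring opens. No bond joins two atoms that were unbonded in the reactant. N2 and N7 make up the dinitrogen `N#N`, drawn with a triple bond between them. The other product is the nitrile imine `CCOc1ccc([C:9]#[N+:6][N-:8]C)o1`, in which a triple bond is drawn between C9 and N6. N6 carries a formal positive charge, and its neighbour N8, bearing the methyl group, carries a formal negative charge. Both levels are run on one set of geometries, from B3LYP-D3(BJ)/def2-SVP; each reaction energy is taken between the separate, relaxed molecules of the two sides; the energies are electronic, in the gas phase. This step's reaction energy is 20.7 kcal/mol at M06-2X/def2-TZVP and 23.8 kcal/mol at ωB97M-V/def2-TZVP; that is a shift of +3.1 kcal/mol. Over 274 counted steps of this class, the same change of level shifts the reaction energy by +3.6 kcal/mol in the median, by +3.0 kcal/mol to +5.4 kcal/mol in eight of ten; among those counted, this step lies inside that span. For a further step in this class, add 3.6 kcal/mol to the value at M06-2X/def2-TZVP, and the result estimates that step's reaction energy at ωB97M-V/def2-TZVP, allowing 1.8 kcal/mol, as far as that span reaches from the median; it is the shift's spread that the margin measures: how near either level comes to the true value is another matter. Worked on this step, 20.7 kcal/mol plus 3.6 kcal/mol makes 24.3 kcal/mol; at ωB97M-V/def2-TZVP the calculation gives 23.8 kcal/mol; the difference, 0.5 kcal/mol, is inside the margin.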